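`CC(=O)c1ccc([C:4](=[CH2:3])[CH2:8][Se@@:5](C)=[O:9])cc1`

One bond has to be made, C3-O9, and one has to be broken, C8-Se5, in `CC(=O)c1ccc([C:4](=[CH2:3])[CH2:8][Se@@:5](C)=[O:9])cc1>>CC(=O)c1ccc([C:4]([CH2:3][O:9][Se:5]C)=[CH2:8])cc1`. As drawn, from left to right, this step is a [2,3]-sigmatropic rearrangement of an allylic sulfoxide or selenoxide (the Mislow-Evans type). The starting material is a selenoxide. Se5 carries a methyl group, the oxygen O9 on a double bond, and the carbon C8, and it is drawn as a stereocentre. The three carbons C3, C4 and C8 make up the allyl unit: both ends are methylene groups with two hydrogens each, and the middle carbon C4 bears no hydrogen. In the starting material, C3 is the terminal carbon of the alkene, and C8 links that alkene to selenium. C4 also carries a benzene ring, and that ring has an acetyl group para to C4. In the product, O9 is bonded to both C3 and Se5, and the methyl group is the one other partner of Se5. Selenium therefore has two neighbours in the product, against three in the starting material, and it is no stereocentre there. Along the carbon chain, C4-C8 rises to a double bond and C3-C4 drops to a single bond, which leaves C8 as the terminal methylene of the new alkene. Between selenium and oxygen, Se5-O9 drops to a single bond. At the saddle point, the reacting atoms C3, C4, C8, Se5 and O9 form a ring of five atoms. The barriers told here are electronic energies, all at B3LYP-D3(BJ)/def2-SVP; the structures are the gas-phase ones throughout, and a solvent model is laid on them in single-point calculations; every barrier is taken from the reactant at its lowest located minimum. For this step the calculation gives a barrier of 10.5 kcal/mol in the gas phase and of 11.4 kcal/mol in a conductor-like polarizable continuum model of toluene; the shift with the change of medium is +0.9 kcal/mol. Among the steps counted for the class, 157 in all, the same change of medium shifts the barrier by +1.5 kcal/mol in the median, and by +1.0 kcal/mol to +1.8 kcal/mol in eight of ten; this step, itself counted, lies below that span. For a further step that belongs to this class, to get the barrier in the conductor-like model of toluene, add 1.5 kcal/mol to the one in the gas phase; the margin that goes with the estimate is 0.5 kcal/mol (so far does the span reach from its median); that margin is on the change of medium alone. For the step at hand, 10.5 kcal/mol plus 1.5 kcal/mol gives 12.0 kcal/mol, while the conductor-like model of toluene gives 11.4 kcal/mol, so that 0.6 kcal/mol lies between the two, outside the margin; with nothing added the gap would be 0.9 kcal/mol.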